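The forecaster could see the two drawn structures, the list of bonds that change, and the kind of quantity that was asked for; no energy, no length and no bond order from the calculation was available to it. The reactant is `N/N=[C:4](\O)[CH:3](N)[C-:2]=[NH2+:6]`. In it C2 carries a formal negative charge and is doubly bonded to N6, which carries the formal positive charge. C2 is joined to C3, a carbon with one hydrogen, an amino group and a bond to C4. C4 in turn bears a hydroxyl group and is doubly bonded to a nitrogen that carries a further amino group. The product is `N/N=[C:4](O)/[C:2]([NH2:6])=[CH:3]\N`. Here C4 is attached to C2, the formal charges are gone, C2-N6 has dropped to a single bond, and a double bond is drawn between C2 and C3. Reading one structure against the other, C4-C2 forms and C4-C3 breaks, so C4 moves from one carbon to its neighbour, and C2, C3 and C4 are the three atoms of the ring at the saddle point.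

The forecaster reasoned that the charged drawing of C2 and N6 stands for a divalent carbon with a vacant orbital partly filled from N6. It thought that C4 would shift into that vacant orbital, and that a trigonal migrating carbon should move more readily than a saturated one. The forecaster argued that the amino group on C3 should steady the positive charge left there. It expected a strong driving force from the loss of the divalent carbon, but it reasoned that the support from N6 should make the starting point harder to leave. From these opposing influences the forecaster inferred its value for the barrier. For the geometry, the forecaster pictured C4 bridging the C2 and C3 carbons in a roughly isosceles triangle. It expected the forming bond to be somewhat longer than the breaking one, since the step should release energy. The forecaster judged the transition state to be central.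

The calculation locates a saddle point with a single imaginary frequency of 373i cm-1, and the path runs in one stage. The geometry comes next. For the new bond the calculation gives a C4-C2 distance of 1.65 Å at the transition state; the forecast of 2.05 Å for C4-C2 came out 0.40 Å too long. For the bond that C4 gives up the calculation gives a C4-C3 distance of 1.71 Å; the forecast of 1.85 Å for C4-C3 came out 0.14 Å too long, which counts as a hit. How the two stand to each other is a comparison of these lengths: C4-C3 at the transition state, 1.71 Å, is longer than C4-C2, 1.65 Å. The forecaster's guess that the forming bond would be the longer one does not hold.

The energies need a convention: barriers are counted from the minimum at the reactant end of the path; unless something else is named they are given in electronic energy, in the gas phase, at M06-2X/def2-TZVP//B3LYP-D3(BJ)/def2-SVP. The other two levels come ahead of it: the calculation gives a barrier of 31.5 kcal/mol in electronic energy above the minimum at the reactant end of the path at B3LYP-D3(BJ)/def2-SVP in the gas phase. It gives a barrier of 35.6 kcal/mol in electronic energy above the minimum at the reactant end of the path at ωB97M-V/def2-TZVP//B3LYP-D3(BJ)/def2-SVP in the gas phase. The climb to the three-membered saddle point then comes out as a barrier of 32.6 kcal/mol in electronic energy above the minimum at the reactant end of the path at M06-2X/def2-TZVP//B3LYP-D3(BJ)/def2-SVP in the gas phase. On the barrier: the blind forecast of 22.0 kcal/mol for the barrier in electronic energy above the minimum at the reactant end of the path at M06-2X/def2-TZVP//B3LYP-D3(BJ)/def2-SVP in the gas phase came out 10.6 kcal/mol too low.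

There remains the place of the saddle point between the two minima, which is read from bond orders; the charges are IAO charges and the bond orders are of Wiberg's kind, in the IAO basis, at B3LYP-D3(BJ)/def2-SVP. By this count C4-C2 has made 63% of its change in bond order at the transition state, and C4-C3 has made 39% of its change in bond order. In the calculation, the two forming and breaking bonds have made 51% of their change in bond order on average. On the position of the transition state: the blind forecast that the transition state would be central holds: the saddle point is central.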